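`C[N+:2](=[CH2:3])[N-:6]C(=O)c1ccccc1.FC[C:1]#[CH:5]`

Which carbon of the alkyne ends up on C3, which ends up on N6, and what barrier goes with each choice?

The bonds come first. Two new bonds have to be made, from C3 and N6 of `C[N+:2](=[CH2:3])[N-:6]C(=O)c1ccccc1` to the alkyne carbons C1 and C5 of `FC[C:1]#[CH:5]`. In the drawing, C3 is a methylene end, double-bonded to N2, and N2 carries the methyl group and a formal plus charge. N6 is bonded to N2 and carries the benzoyl group and a formal minus charge. On the alkyne, C1 carries the fluoromethyl group and C5 carries a hydrogen. No bond has to break outright. C3-N2 drops to a single bond, and C1-C5 goes from a triple bond to a double bond.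

The fork lies in the pairing of the ends. One pairing is `C[N+:2](=[CH2:3])[N-:6]C(=O)c1ccccc1.FC[C:1]#[CH:5]>>C[N:2]1[CH2:3][C:1](CF)=[CH:5][N:6]1C(=O)c1ccccc1`. There C3-C1 forms and N6-C5 forms, and the carbon with the fluoromethyl group ends up bonded to C3: this is the substituted carbon at carbon path. The other pairing is `C[N+:2](=[CH2:3])[N-:6]C(=O)c1ccccc1.FC[C:1]#[CH:5]>>C[N:2]1[CH2:3][CH:5]=[C:1](CF)[N:6]1C(=O)c1ccccc1`. There C3-C5 forms and N6-C1 forms, and that carbon ends up bonded to N6: this is the substituted carbon at nitrogen path. Each product drawn holds a ring of five atoms, and the two rings differ in where the fluoromethyl group stands.

One term is needed for what comes: the bond orders are of Wiberg's kind, in the IAO basis and the charges are IAO charges, at B3LYP-D3(BJ)/def2-SVP. Two questions stand open. At each transition state, how far apart are the atoms of the new bonds? And what barrier does each path have?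

Start with the pairing of C3 to C1. The calculation finds 2.21 Å for C3-C1 and 2.31 Å for N6-C5 at the transition state of the substituted carbon at carbon path. Now take the pairing of C3 to C5. The optimised structure has 2.14 Å for C3-C5 and 2.45 Å for N6-C1 at the transition state of the substituted carbon at nitrogen path.

Now the heights. What follows is electronic energy at ωB97M-V/def2-TZVP on geometries from B3LYP-D3(BJ)/def2-SVP in the gas phase, with each barrier counted from the separated molecules, wherever nothing else is named. In the calculation, from the substituted carbon at nitrogen path to the substituted carbon at carbon path the barrier in electronic energy above the separated molecules at ωB97M-V/def2-TZVP//B3LYP-D3(BJ)/def2-SVP in the gas phase goes down by 4.0 kcal/mol, from 11.0 kcal/mol to 7.0 kcal/mol. The substituted carbon at carbon path is favoured over the substituted carbon at nitrogen path, of the paths computed.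

What sets the two transition states apart? Where on its path does each one stand? The transition state is early in both paths. Within the substituted carbon at nitrogen structure, which of the two new bonds has come further? At the transition state of the substituted carbon at nitrogen path, C3-C5 is further along than N6-C1.

Now the charges, beginning with the atom drawn with the formal minus charge. The charge on N6 at the transition state of the substituted carbon at nitrogen path, -0.34 e, and that at the transition state of the substituted carbon at carbon path, -0.32 e, are about the same. The methylene end shows C3 with a charge of -0.16 e at the transition state of the substituted carbon at carbon path, beside C3 with a charge of -0.14 e at the transition state of the substituted carbon at nitrogen path. On the alkyne carbons, one structure has C1 with a charge of -0.10 e at the transition state of the substituted carbon at carbon path and C5 with a charge of -0.18 e. The other structure has C1 with a charge of 0.00 e at the transition state of the substituted carbon at nitrogen path and C5 with a charge of -0.25 e.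

And the two products? The reaction energy in electronic energy between the separate, relaxed molecules of the two sides at ωB97M-V/def2-TZVP//B3LYP-D3(BJ)/def2-SVP in the gas phase on the substituted carbon at nitrogen path, -62.7 kcal/mol, and that on the substituted carbon at carbon path, -63.0 kcal/mol, are about the same. One further pair of barriers remains: the barrier in electronic energy above the separated molecules at B3LYP-D3(BJ)/def2-SVP in the gas phase on the substituted carbon at carbon path, 2.9 kcal/mol, is lower than that on the substituted carbon at nitrogen path, 5.6 kcal/mol.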